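`CC[N+:1](=[CH2:5])[O-:3].O=C1OC[CH:9]=[CH:8]1>>CC[N:1]1[CH2:5][C@@H:8]2C(=O)OC[C@@H:9]2[O:3]1`

`C=CC[N+:1](=[CH2:5])[O-:3].O=C1OC[CH:9]=[CH:8]1>>C=CC[N:1]1[CH2:5][C@@H:8]2C(=O)OC[C@@H:9]2[O:3]1`

The two reactions shown share their class: either one, taken from left to right as drawn, is a 1,3-dipolar cycloaddition of a nitrone to an alkene.

The ethyl member and the allyl member start from the same alkene, `O=C1OC[CH:9]=[CH:8]1`, a five-membered ring with an ester group built into it, in which C8 stands next to the carbonyl carbon and C9 next to the ring methylene. The other molecule on the left-hand side is in each case a nitrone: in the ethyl member `CC[N+:1](=[CH2:5])[O-:3]`, in the allyl member `C=CC[N+:1](=[CH2:5])[O-:3]`. In either one, C5 is a methylene end joined to N1 by a double bond, N1 carries a positive charge and O3 a negative one. The right-hand side is a single molecule, `CC[N:1]1[CH2:5][C@@H:8]2C(=O)OC[C@@H:9]2[O:3]1` for the ethyl member and `C=CC[N:1]1[CH2:5][C@@H:8]2C(=O)OC[C@@H:9]2[O:3]1` for the allyl member. Two bonds are new there, C5-C8 and O3-C9, and they close a five-membered ring of N1, C5, C8, C9 and O3, which shares the C8-C9 bond with the ring of the alkene. The double bonds are gone: C5-N1 drops to a single bond, C8-C9 drops to a single bond, and N1 and O3 carry no charge. The one group that is changed is the substituent on N1, ethyl in the ethyl member, allyl in the allyl member. On each side it sits directly on N1, an atom whose bonds change, and the allyl group's own double bond stands one carbon away from N1.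

The structures of reactants and products were optimised once, at B3LYP-D3(BJ)/def2-SVP, and both levels use them; reaction energies are ranked with their signs, the more negative being the lower, and not ranked at 1.0 kcal/mol or less apart; right-hand side less left-hand side, taken between the separate, relaxed molecules of the two sides: that is either member's reaction energy; the four reaction energies are electronic energies, computed for the gas phase.

The ethyl member has a reaction energy of -25.4 kcal/mol at B3LYP/def2-SVP, the allyl member one of -23.4 kcal/mol: a difference of 2.0 kcal/mol, and the ethyl member lies lower.

At B3LYP-D3(BJ)/def2-SVP the ethyl member shows a reaction energy of -31.4 kcal/mol, the allyl member one of -31.7 kcal/mol: too close to call, the difference being 0.3 kcal/mol.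

On paper, the allyl member's reaction forwards and the ethyl member's backwards add up to an exchange, whose energy is the allyl member's reaction energy less the ethyl member's.

The step from B3LYP/def2-SVP to B3LYP-D3(BJ)/def2-SVP changes the reaction energy of the ethyl member by -6.0 kcal/mol and that of the allyl member by -8.3 kcal/mol; the difference reads +2.0 kcal/mol at B3LYP/def2-SVP and -0.3 kcal/mol at B3LYP-D3(BJ)/def2-SVP and so changes by 2.3 kcal/mol.

The count for this class covers 286 pairs built from 353 reactions: the median sizes are 6.9 kcal/mol for the shift of a reaction energy and 0.7 kcal/mol for the change of a difference; in eight pairs out of ten the change stays at 1.4 kcal/mol or less; a lower member can be named at B3LYP/def2-SVP in 188 pairs: at B3LYP-D3(BJ)/def2-SVP the same member is lower in 165, the other in 2, and the call is too close in 21; that count includes this pair.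

For a pair of the class that was not counted, carry the difference at B3LYP/def2-SVP over unchanged; eight times out of ten the difference at B3LYP-D3(BJ)/def2-SVP lies within 1.4 kcal/mol of that; the lower member stays the lower in 165 of 188 pairs that can be ranked; single reaction energies are shifted at least twice as much, 6.9 kcal/mol against 0.7 kcal/mol in the median; the accuracy of either level is not what these counts test.

This pair's own difference changes by 2.3 kcal/mol between the two settings, outside the rule's 1.4 kcal/mol; and a ranking is possible at B3LYP/def2-SVP (the ethyl member lower) but not at B3LYP-D3(BJ)/def2-SVP.

How often such an estimate holds was counted on some computed cases of the class; for further cases it may hold less often.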